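I read the drawing before anything else. The step as drawn is `[CH3:1][OH:7].COc1ccc(/[N:4]=[CH:8]/C)cc1>>[CH2:1]=[O:7].COc1ccc([NH:4][CH2:8]C)cc1`. On the left, C1 carries O7 and three hydrogens, one of them H1. O7 carries H7 and is otherwise bonded to C1 alone. The partner has a double bond between C8 and N4. C8 bears a methyl group and one hydrogen. N4 bears a benzene ring, and that ring has a methoxy group opposite N4. So N4 has no hydrogen yet.

The step drawn here, read from left to right, is an uncatalysed transfer of two hydrogens from an alcohol to an imine.

Now I count the changes. Two bonds form, H1-C8 and H7-N4. Two bonds break, H1-C1 and O7-H7. C1-O7 rises to a double bond. C8-N4 drops to a single bond. H1 travels from carbon to carbon, and H7 travels from oxygen to nitrogen.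

That gives me my questions. How high is the saddle point of this step? From where do I count it? What happens to the number when I change the level? Where does the step end?

I fix the convention before I quote anything: energies are given in electronic energy at ωB97M-V/def2-TZVP//B3LYP-D3(BJ)/def2-SVP in the gas phase, unless something else is named, and a barrier is counted from the separated molecules. For this step the calculation gives a barrier of 29.4 kcal/mol in electronic energy above the separated molecules at ωB97M-V/def2-TZVP//B3LYP-D3(BJ)/def2-SVP in the gas phase.

Next I move the zero. The two molecules can also start as a complex, and I take that as a starting point of its own. The same saddle point then carries a barrier of 37.6 kcal/mol in electronic energy above the complex of the two partners at ωB97M-V/def2-TZVP//B3LYP-D3(BJ)/def2-SVP in the gas phase. How far apart do the two zeros lie at the level of the geometries? Counted from the complex of the two partners the barrier in electronic energy at B3LYP-D3(BJ)/def2-SVP in the gas phase is 13.9 kcal/mol higher than counted from the separated molecules. Keep basis-set superposition in mind: with a double-zeta basis, partners that sit close use each other's basis functions, so the complex and the saddle point both come out a few kcal/mol too low relative to the separated molecules.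

Now I turn to the method. I keep the geometries as they are and change only the method for the energy. Side by side, on the geometries optimised at B3LYP-D3(BJ)/def2-SVP, the saddle point's and those of the minima on both sides, the barrier in electronic energy above the separated molecules in the gas phase comes to 18.4 kcal/mol at B3LYP-D3(BJ)/def2-SVP, 20.8 kcal/mol at B3LYP-D3(BJ)/6-31G(d), 22.2 kcal/mol at PBE0-D3(BJ)/def2-TZVP, 27.7 kcal/mol at ωB97X-D/def2-TZVP and 29.4 kcal/mol at ωB97M-V/def2-TZVP.

I take the shifts against the level of the geometries one at a time. Going from B3LYP-D3(BJ)/def2-SVP to B3LYP-D3(BJ)/6-31G(d)//B3LYP-D3(BJ)/def2-SVP, in electronic energy in the gas phase, raises the barrier, counted from the separated molecules, by 2.4 kcal/mol. Next, going from B3LYP-D3(BJ)/def2-SVP to PBE0-D3(BJ)/def2-TZVP//B3LYP-D3(BJ)/def2-SVP, in electronic energy in the gas phase, raises the barrier, counted from the separated molecules, by 3.8 kcal/mol. Then, going from B3LYP-D3(BJ)/def2-SVP to ωB97X-D/def2-TZVP//B3LYP-D3(BJ)/def2-SVP, in electronic energy in the gas phase, raises the barrier, counted from the separated molecules, by 9.3 kcal/mol.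

Where does the step lead? The step has a reaction energy of 3.8 kcal/mol in electronic energy between the minima at the two ends of the path at B3LYP-D3(BJ)/def2-SVP in the gas phase. It also has a reaction energy of 2.5 kcal/mol in electronic energy between the minima at the two ends of the path at ωB97M-V/def2-TZVP//B3LYP-D3(BJ)/def2-SVP in the gas phase.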